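`CS[C:1](=[S:8])[O:2][c:4]1ccc(C(C)=O)cc1>>CS[C:1]([S:8][c:4]1ccc(C(C)=O)cc1)=[O:2]`

`CS[C:1](=[S:8])[O:2][c:4]1ccccc1>>CS[C:1]([S:8][c:4]1ccccc1)=[O:2]`

Read from left to right, both reactions drawn here are of one class: each is a 1,3 shift of an aryl group from oxygen to sulfur in O-aryl thiono compounds.

One group separates the two structures: the acetyl member has an acetyl group on the benzene ring, and the hydrogen member has a plain hydrogen at that ring position. The ring has six carbons. In each reactant the ring is joined through its carbon C4 to the oxygen O2, and O2 is joined to the carbon C1. C1 also carries a methylthio group and a double bond to the sulfur S8. The acetyl group stands on the ring carbon straight across the ring from C4. That carbon is no atom that gains or loses a bond, and it is no neighbour of one. The same bonds change in both reactions. C4-S8 forms and C4-O2 breaks. C1-S8 drops to a single bond and O2-C1 rises to a double bond. Each product has C1 as a carbonyl carbon carrying two sulfurs: the methylthio sulfur and S8, which now holds the ring. The acetyl member's product still has its acetyl group across the ring from C4, and the hydrogen member's product has hydrogen there.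

All barriers here are electronic energies from one level, B3LYP-D3(BJ)/def2-SVP; at 1.0 kcal/mol or less a gap counts as too close to call; the energies in both media rest on the geometries optimised in the gas phase; both members' barriers are counted from the reactant at its lowest located minimum. The acetyl member's barrier stands at 38.5 kcal/mol and the hydrogen member's at 40.4 kcal/mol in the gas phase; between the two lies a gap of 1.9 kcal/mol, the acetyl member being the lower. In a conductor-like polarizable continuum model of acetonitrile the barrier is 39.1 kcal/mol for the acetyl member and 41.5 kcal/mol for the hydrogen member; the gap is 2.4 kcal/mol, and the lower barrier is the acetyl member's. Going from the gas phase to the conductor-like model of acetonitrile, the barrier of the acetyl member moves by +0.6 kcal/mol, that of the hydrogen member by +1.1 kcal/mol; the gap between the two, counted as the hydrogen member's barrier less the acetyl member's, changes from +1.9 kcal/mol to +2.4 kcal/mol, by 0.5 kcal/mol. With 160 pairs of 145 reactions of this class counted, a barrier's move has a median size of 0.3 kcal/mol, a gap's move one of 0.2 kcal/mol, and eight of ten gaps move by no more than 0.6 kcal/mol; of the 41 pairs with a called gap in the gas phase the order is the same in the conductor-like model of acetonitrile for 31, the other way round for none and too close to call for 10; the class's count takes in this pair too. As for a further pair of this class, the gap in the conductor-like model of acetonitrile is estimated as the gap in the gas phase, plus or minus 0.6 kcal/mol in eight cases of ten; a barrier by itself moves by 0.3 kcal/mol in the median, more than a gap (0.2 kcal/mol) but less than twice as far; these numbers are on the change of medium alone, not on how true the continuum model is. For this pair the gap's move is 0.5 kcal/mol: within the 0.6 kcal/mol that covers eight cases of ten; the acetyl member has the lower barrier in the gas phase and in the conductor-like model of acetonitrile alike: the order holds.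

How often such an estimate holds was counted on some computed cases of the class; for further cases it may hold less often.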